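Start at the reactant end of the path, with every bond still as drawn on the left of this scheme: `COC(=O)[C:8](C#N)=[N+:2]=[N-:4].C1CC1[C:3]#[CH:7]>>COC(=O)[C@@:8]1(C#N)[N:2]=[N:4][C:3](C2CC2)=[CH:7]1`. The step drawn here, read from left to right, is a 1,3-dipolar cycloaddition of a diazo compound to an alkyne.

The diazo compound is `COC(=O)[C:8](C#N)=[N+:2]=[N-:4]`. Its carbon C8 carries a methyl ester group and a cyano group, each joined to C8 through its own carbon, and C8 has no hydrogen on it. From C8 the run of atoms goes on to N2, which bears a formal positive charge, and ends at N4, which bears a formal negative charge. The alkyne is `C1CC1[C:3]#[CH:7]`. Its triple bond joins C3 to C7. C3 carries a cyclopropyl group, attached through a ring carbon with one hydrogen, and C7 is the terminal carbon, with one hydrogen of its own.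

Now read the right-hand side, `COC(=O)[C@@:8]1(C#N)[N:2]=[N:4][C:3](C2CC2)=[CH:7]1`. Two new bonds appear there. C8-C7 forms between the diazo carbon and the terminal alkyne carbon. N4-C3 forms between the end nitrogen and the alkyne carbon that carries the cyclopropyl group. In the diazo compound, then, the atoms taking up new bonds are the two ends of the run C8, N2, N4, and N2 in the middle takes up none. In the alkyne they are the two ends of the triple bond, one with a carbon substituent and one with a hydrogen.

The remaining changes can be read from the drawing too. C8-N2 drops to a single bond. C7-C3 drops to a double bond. N2 and N4 carry no formal charge in the product. The atoms C8, N2, N4, C3 and C7 make up one ring, closed by the two new bonds. C8 ends up with four different neighbours, namely the ester carbon, the cyano carbon, N2 and C7, and it is drawn as a stereocentre. C7 keeps its hydrogen. The three-membered ring of the cyclopropyl group stands unchanged on C3. Every atom of both partners stays in the product, with the ester and cyano groups in place on C8.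

Energies are electronic, at B3LYP-D3(BJ)/def2-SVP in the gas phase, counted from the complex of the two partners; how far a bond has come means the share made of its change in Wiberg bond order between the path's two ends. 23.6 kcal/mol up to the saddle point, -32.6 kcal/mol from end to end of the path. At the saddle point C8-C7 measures 2.23 Å (bond order 0.30) and N4-C3 measures 2.19 Å (bond order 0.31). On the mean the two forming bonds have come 29% of their way at the saddle point; the 233 steps of its class computed alike show a median of 27%, eight of ten between 23% and 30%: this step lies at the upper edge of that span, within a point of its end. Of these steps the half with a reaction energy of -44.0 kcal/mol or under has its saddle points at a median of 25%, the other half at 28%: in this class the bonds have come less far at the saddle points of the more downhill steps; this step is of the less downhill half. Beside two other classes computed alike, from the most downhill on, each with its median reaction energy and the median of how far the bonds have come at its saddle points: this step's own class, 233 steps: -44.0 kcal/mol, 27%; 37 steps of the kind a transfer of two hydrogens from formic acid to an imine, drawn as one step: -17.3 kcal/mol, 50%; 409 steps of the kind a retro-hetero-Diels-Alder loss of carbon dioxide from a 3,6-dihydro-2-pyranone to a diene: -0.4 kcal/mol, 53%. A next step of this step's class has 4 points to allow for around the class's median: eight of ten or more of its steps keep within that; less far the more downhill that next step is.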